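I start with the ring in which the bonds change, and I read it off the drawn reaction: `CO[C:1]([CH:2]=[CH2:4])=[CH2:9].N#Cc1cccc([CH:5]=[O:7])c1>>CO[C:1]1=[CH:2][CH2:4][C@@H:5](c2cccc(C#N)c2)[O:7][CH2:9]1`. Six atoms make that ring: C4, C2, C1, C9, O7 and C5. The chain C4, C2, C1, C9 belongs to the molecule with the methoxy group. C5 and O7 are the aldehyde carbon and oxygen of the molecule with the cyano group. C4-C5 forms. C9-O7 forms. So two new bonds join the two molecules, and the ring closes. C2-C1 rises to a double bond. C4-C2 drops to a single bond, and so does C1-C9. C5-O7 drops to a single bond. The methoxy group stays on C1. The aryl ring with its cyano group stays on C5. As drawn, from left to right, this step is a hetero-Diels-Alder reaction of a diene with a heterodienophile. The transition state is endo, with those six atoms in its ring.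

That is one saddle point, one structure. How high is it? Which number do I quote as its height? Does the height stay in one place from one kind of energy to the next, and how far apart do the figures lie? I take these one at a time.

What follows is electronic energy at ωB97M-V/def2-TZVP on geometries from B3LYP-D3(BJ)/def2-SVP in the gas phase, with each barrier counted from the separated molecules, wherever nothing else is named. I take as my starting figure a barrier that comes to 28.8 kcal/mol above the separated molecules, in electronic energy at ωB97M-V/def2-TZVP//B3LYP-D3(BJ)/def2-SVP in the gas phase. I keep the saddle point fixed and change one term at a time.

The saddle point now carries a barrier that comes to 30.3 kcal/mol above the separated molecules, in electronic energy with zero-point energy at ωB97M-V/def2-TZVP//B3LYP-D3(BJ)/def2-SVP in the gas phase. For the next term I write down a barrier that comes to 29.5 kcal/mol above the separated molecules, in enthalpy at ωB97M-V/def2-TZVP//B3LYP-D3(BJ)/def2-SVP in the gas phase. One term further on, I note a barrier that comes to 43.2 kcal/mol above the separated molecules, in free energy (harmonic, 1 atm) at ωB97M-V/def2-TZVP//B3LYP-D3(BJ)/def2-SVP in the gas phase. Another treatment of the low modes brings a barrier that comes to 44.5 kcal/mol above the separated molecules, in free energy (low modes after Grimme, 1 atm) at ωB97M-V/def2-TZVP//B3LYP-D3(BJ)/def2-SVP in the gas phase.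

The standard state comes next. The standard state of a free energy for dissolved species is the fixed reference concentration at which every species is counted, in place of a fixed reference pressure. With harmonic modes I get a barrier that comes to 41.3 kcal/mol above the separated molecules, in free energy (harmonic, 1 M) at ωB97M-V/def2-TZVP//B3LYP-D3(BJ)/def2-SVP in the gas phase. With the low modes after Grimme I get a barrier that comes to 42.6 kcal/mol above the separated molecules, in free energy (low modes after Grimme, 1 M) at ωB97M-V/def2-TZVP//B3LYP-D3(BJ)/def2-SVP in the gas phase.

Where does the step lead? The ring is closed and the path ends at a minimum. The path ends with a reaction energy of -15.2 kcal/mol between the minima at the two ends of the path, in electronic energy at ωB97M-V/def2-TZVP//B3LYP-D3(BJ)/def2-SVP in the gas phase. It also carries a reaction energy of -12.0 kcal/mol between the minima at the two ends of the path, in electronic energy at B3LYP-D3(BJ)/def2-SVP in the gas phase.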